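`C=C/[CH:2]=[C:5](c1ccc(O)cc1)\[CH:3]=[CH:6]/[CH3:1]`

A: Start with the groups as drawn. C5 carries the hydroxyphenyl ring, C2 carries a vinyl group, and C1 is the methyl carbon at the far end of the chain, holding H1. C3 and C6 each bear one hydrogen. Here is the step: `C=C/[CH:2]=[C:5](c1ccc(O)cc1)\[CH:3]=[CH:6]/[CH3:1]>>C=C[CH2:2]/[C:5](c1ccc(O)cc1)=[CH:3]\[CH:6]=[CH2:1]`

B: Which bonds change?

A: The step drawn here, read from left to right, is a [1,5]-sigmatropic hydrogen shift. H1-C1 breaks and H1-C2 forms. C1-C6 and C3-C5 rise to double bonds; C6-C3 and C5-C2 drop to single bonds.

B: What would one expect from these structures alone?

A: The forecaster reasoned that the main cost would be a strong carbon-hydrogen bond being partly broken. The forecaster assumed no large conformational penalty for the cis diene. The hydroxyphenyl group on C5 should lower the barrier slightly by delocalizing the pi framework. The vinyl group on C2 should help the receiving end in the same way. The methyl group was thought to offer no special weakening of the bond being broken. The forecaster expected a barrier somewhat below that of an unsubstituted case.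

B: And the product's energy?

A: The forecaster reasoned that the product would lose one conjugation link and some substitution on its alkenes. It reasoned that relief at the cis methyl would offset part of that loss. The forecaster expected the step to be uphill.

B: Then on to the calculation. What is the convention?

A: What follows is electronic energy at ωB97M-V/def2-TZVP on geometries from B3LYP-D3(BJ)/def2-SVP in the gas phase wherever nothing else is named, with each barrier counted from the reactant at its lowest located minimum.

B: How high is the saddle point?

A: The calculation finds a barrier of 40.1 kcal/mol in electronic energy above the reactant at its lowest located minimum at ωB97M-V/def2-TZVP//B3LYP-D3(BJ)/def2-SVP in the gas phase. The blind forecast of 34.0 kcal/mol for the barrier in electronic energy above the reactant at its lowest located minimum at ωB97M-V/def2-TZVP//B3LYP-D3(BJ)/def2-SVP in the gas phase came out 6.1 kcal/mol too low.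

B: Now include zero-point energy.

A: That gives a barrier of 37.2 kcal/mol in electronic energy with zero-point energy above the reactant at its lowest located minimum at ωB97M-V/def2-TZVP//B3LYP-D3(BJ)/def2-SVP in the gas phase.

B: Enthalpy next?

A: Here the climb comes to a barrier of 36.4 kcal/mol in enthalpy above the reactant at its lowest located minimum at ωB97M-V/def2-TZVP//B3LYP-D3(BJ)/def2-SVP in the gas phase.

B: And free energy?

A: The harmonic treatment gives a barrier of 38.2 kcal/mol in free energy (harmonic, 1 atm) above the reactant at its lowest located minimum at ωB97M-V/def2-TZVP//B3LYP-D3(BJ)/def2-SVP in the gas phase. The other standard state gives a barrier of 38.2 kcal/mol in free energy (harmonic, 1 M) above the reactant at its lowest located minimum at ωB97M-V/def2-TZVP//B3LYP-D3(BJ)/def2-SVP in the gas phase.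

B: What does the treatment of low modes do?

A: Grimme's treatment gives each vibration an entropy between that of a harmonic oscillator and that of a free rotor, closer to the rotor the softer the vibration, while zero-point energy and enthalpy stay harmonic. With it the climb comes to a barrier of 38.0 kcal/mol in free energy (low modes after Grimme, 1 atm) above the reactant at its lowest located minimum at ωB97M-V/def2-TZVP//B3LYP-D3(BJ)/def2-SVP in the gas phase. The other standard state gives a barrier of 38.0 kcal/mol in free energy (low modes after Grimme, 1 M) above the reactant at its lowest located minimum at ωB97M-V/def2-TZVP//B3LYP-D3(BJ)/def2-SVP in the gas phase.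

B: Where does the step lead?

A: It ends with a reaction energy of 1.7 kcal/mol in electronic energy between the minima at the two ends of the path at ωB97M-V/def2-TZVP//B3LYP-D3(BJ)/def2-SVP in the gas phase. Beside it stands a reaction energy of 3.2 kcal/mol in electronic energy between the minima at the two ends of the path at B3LYP-D3(BJ)/def2-SVP in the gas phase. Then comes a reaction energy of 4.1 kcal/mol in electronic energy between the separate, relaxed molecules of the two sides at ωB97M-V/def2-TZVP//B3LYP-D3(BJ)/def2-SVP in the gas phase. The blind forecast of 4.0 kcal/mol for the reaction energy in electronic energy between the separate, relaxed molecules of the two sides at ωB97M-V/def2-TZVP//B3LYP-D3(BJ)/def2-SVP in the gas phase came out 0.1 kcal/mol too low, which counts as a hit.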